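How much does a barrier differ from one level of theory to the next if I keep the same saddle point?

Let us take it slowly, with one step. Look at the drawing: `CC[C@H:7]([CH2:9]C(F)F)[N+:2](C)(C)[O-:1]>>CC/[CH:7]=[CH:9]/C(F)F.C[N:2](C)[OH:1]`. C7 carries an ethyl group, a hydrogen and the nitrogen N2. N2 bears two methyl groups and the oxygen O1, with a formal positive charge on N2 and a formal negative charge on O1. Right next to C7 stands C9, which carries H9, a second hydrogen and a difluoromethyl group. On the right of the arrow, the former H9 is bonded to O1, and N2 and O1 are neutral in a molecule of their own. C7 and C9 now share a double bond, drawn with the ethyl group and the difluoromethyl group on opposite sides. So H9-O1 forms, H9-C9 breaks and C7-N2 breaks, while C9-C7 rises to a double bond.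

As drawn, from left to right, this step is a Cope elimination.

The saddle point and the minima on both sides were optimised at B3LYP-D3(BJ)/def2-SVP, the geometry's own level. Every other level here is a single point on those geometries. The setting, unless another is named: electronic energy, B3LYP-D3(BJ)/def2-SVP, the gas phase, with a barrier measured from the reactant at its lowest located minimum.

Three things are open. By how much, and in which direction, does each other level differ from the reference? How high is the barrier at each level? And what is the reaction energy at each?

We begin with a change of basis set alone. With B3LYP-D3(BJ)/def2-SVP as the reference, B3LYP-D3(BJ)/6-31G(d)//B3LYP-D3(BJ)/def2-SVP gives a barrier, counted from the reactant at its lowest located minimum, that is 3.5 kcal/mol higher, in electronic energy in the gas phase.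

Next comes a change of functional, with the basis set kept. With B3LYP-D3(BJ)/def2-SVP as the reference, PBE0-D3(BJ)/def2-SVP//B3LYP-D3(BJ)/def2-SVP moves the barrier, counted from the reactant at its lowest located minimum, by no more than 0.5 kcal/mol, in electronic energy in the gas phase: the two values count as about the same.

Then the basis set changes under that second functional. With B3LYP-D3(BJ)/def2-SVP as the reference, PBE0-D3(BJ)/def2-TZVP//B3LYP-D3(BJ)/def2-SVP gives a barrier, counted from the reactant at its lowest located minimum, that is 2.4 kcal/mol higher, in electronic energy in the gas phase.

The last level has a third functional and a basis set of its own. With B3LYP-D3(BJ)/def2-SVP as the reference, ωB97X-D/6-311+G(d,p)//B3LYP-D3(BJ)/def2-SVP gives a barrier, counted from the reactant at its lowest located minimum, that is 6.1 kcal/mol higher, in electronic energy in the gas phase.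

Now the barriers themselves, in the same order. With the saddle point and the minima on both sides kept as optimised at B3LYP-D3(BJ)/def2-SVP, the barrier in electronic energy above the reactant at its lowest located minimum in the gas phase comes to 14.3 kcal/mol at B3LYP-D3(BJ)/def2-SVP, 17.8 kcal/mol at B3LYP-D3(BJ)/6-31G(d), 14.8 kcal/mol at PBE0-D3(BJ)/def2-SVP, 16.7 kcal/mol at PBE0-D3(BJ)/def2-TZVP and 20.4 kcal/mol at ωB97X-D/6-311+G(d,p).

That leaves the two ends of the step. The reference comes to a reaction energy of 7.4 kcal/mol at B3LYP-D3(BJ)/def2-SVP in the gas phase, in electronic energy, between the separate, relaxed molecules of the two sides. The change of basis set brings a reaction energy of 10.2 kcal/mol at B3LYP-D3(BJ)/6-31G(d)//B3LYP-D3(BJ)/def2-SVP in the gas phase, in electronic energy, between the separate, relaxed molecules of the two sides. With the second functional the calculation has a reaction energy of 10.5 kcal/mol at PBE0-D3(BJ)/def2-SVP//B3LYP-D3(BJ)/def2-SVP in the gas phase, in electronic energy, between the separate, relaxed molecules of the two sides. Its other basis set brings a reaction energy of 5.9 kcal/mol at PBE0-D3(BJ)/def2-TZVP//B3LYP-D3(BJ)/def2-SVP in the gas phase, in electronic energy, between the separate, relaxed molecules of the two sides. The final entry is a reaction energy of 6.1 kcal/mol at ωB97X-D/6-311+G(d,p)//B3LYP-D3(BJ)/def2-SVP in the gas phase, in electronic energy, between the separate, relaxed molecules of the two sides.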